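Student: In this cyclopropyl-substituted cyclohexadiene a hydrogen moves from one ring carbon to another. How does that journey run, and how high is the hill?

Tutor: Let us start with what the drawing shows. The reactant is `C1CC1[C:5]1=[CH:1][CH:2]=[CH:4]C[CH2:3]1`, a six-membered ring with two double bonds next to each other and two saturated carbons. C5 carries the cyclopropyl group and is one end of the diene. Its neighbour outside the diene is C3, a saturated carbon that bears H3. The other end of the diene is C4, and its saturated neighbour is the unlabelled methylene carbon that links C4 to C3. The product is `C1CC1[C:5]1=[CH:3]C[CH2:4][CH:2]=[CH:1]1`. Comparing the two drawings, H3-C3 breaks and H3-C4 forms. Meanwhile C3-C5 rises to a double bond, C5-C1 drops to a single bond, C1-C2 rises to a double bond, and C2-C4 drops to a single bond. The cyclopropyl group stays on C5 in both drawings, but C5 is an inner carbon of the diene in the product.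

What would one expect from this alone? The forecaster mistakenly reasoned that the diene bears the same kind of substitution on both sides, though the cyclopropyl group sits on an end of the diene in the reactant and on an inner carbon in the product. It reasoned that the cyclopropyl group should therefore weigh alike on reactant, transition state and product. The forecaster pictured H3 shared between C3 and C4 at the top, so it expected a central transition state. It also expected the loss of the old bond and the making of the new one to go hand in hand. The forecaster thought that the ring should keep the two carbons near each other, but that H3 would still have to be stretched away from C3 at a cost in energy. The path was expected to pass through a single transition state, with no intermediate.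

Now to the calculation, with two conventions settled at the outset: the level is B3LYP-D3(BJ)/def2-SVP in the gas phase and the energies are given in electronic energy, unless something else is named; a barrier is counted from the minimum at the reactant end of the path. Further, the bond orders are of Wiberg's kind, in the IAO basis.

We walk from the reactant end and look at where H3 stands between its two carbons. Near the start, at 8% of the stretch of the path in which the bonds change the electronic energy at B3LYP-D3(BJ)/def2-SVP in the gas phase is 20.9 kcal/mol above the minimum at the reactant end of the path, with H3-C4 at 2.00 Å (bond order 0.05), H3-C3 at 1.13 Å (0.86).

Where is the top? The transition state comes at 50% of the stretch of the path in which the bonds change. On its position, the blind forecast that the transition state would be central holds: judged by how far the bond changes have come, the transition state is central.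

The two bonds to H3 can each be timed. H3-C3 reaches half of its change at 48% of the stretch of the path in which the bonds change, and H3-C4 reaches half of its change at 52% of that stretch. Now the sequence. The blind forecast that the two bonds would change together along the path holds: along the path H3-C3 and H3-C4 change together.

Past the top, look again at H3 and its two partners: at 71% of the stretch of the path in which the bonds change the electronic energy at B3LYP-D3(BJ)/def2-SVP in the gas phase is 35.1 kcal/mol above the minimum at the reactant end of the path, with H3-C4 at 1.29 Å (bond order 0.71), H3-C3 at 1.73 Å (0.18).

The blind forecast that the path would run in one stage holds: the path has a single stage.

That leaves the height of the hill. The path's summit corresponds to a barrier in electronic energy above the minimum at the reactant end of the path at B3LYP-D3(BJ)/def2-SVP in the gas phase that comes to 43.5 kcal/mol. A second energy on the same geometries yields a barrier in electronic energy above the minimum at the reactant end of the path at ωB97M-V/def2-TZVP//B3LYP-D3(BJ)/def2-SVP in the gas phase that comes to 44.8 kcal/mol. As for the height, the blind forecast of 36.0 kcal/mol for the barrier in electronic energy above the minimum at the reactant end of the path at B3LYP-D3(BJ)/def2-SVP in the gas phase came out 7.5 kcal/mol too low.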